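`FC(F)(F)[C:6](/[CH:5]=[CH:8]/CCC[CH:9]=[CH2:1])=[CH2:2]`

The question is how high the barrier of the step below stands, and which of its several values the word barrier names.

The trifluoromethyl group sits on C6, which is bonded to the methylene end C2 and to C5. C5 is double-bonded to C8, and C8 carries a chain of three methylene groups that ends at C9, which is double-bonded to the methylene end C1. The reaction as drawn is `FC(F)(F)[C:6](/[CH:5]=[CH:8]/CCC[CH:9]=[CH2:1])=[CH2:2]>>FC(F)(F)[C:6]1=[CH:5][C@H:8]2CCC[C@@H:9]2[CH2:1][CH2:2]1`. The step drawn here, read from left to right, is an intramolecular Diels-Alder reaction. Two bonds form, C8-C9 and C2-C1. C5-C6 rises to a double bond, while C8-C5, C6-C2 and C9-C1 each drop to a single bond. The product holds a six-membered ring fused to a five-membered ring. The transition state in question has a trans ring fusion.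

The forecaster reasoned that the trifluoromethyl group on C6 would lower the orbitals of the four-carbon unit somewhat. It thought that this would do little to match them with a simple alkene. The forecaster concluded that the step should be a neutral, thermal one. The forecaster assumed that the tether would not appreciably alter the electronic barrier. For the energy of the whole step, the forecaster reasoned that two pi bonds would turn into two sigma bonds. It judged that the trifluoromethyl group on the remaining double bond would not change the outcome much.

For all that follows, unless the sentence names something else, read every energy as electronic energy at ωB97M-V/def2-TZVP on geometries from B3LYP-D3(BJ)/def2-SVP in the gas phase and every barrier as measured from the reactant at its lowest located minimum. The calculation finds a 25.5 kcal/mol barrier above the reactant at its lowest located minimum, in electronic energy at ωB97M-V/def2-TZVP//B3LYP-D3(BJ)/def2-SVP in the gas phase. The blind forecast of 26.0 kcal/mol for the barrier in electronic energy above the reactant at its lowest located minimum at ωB97M-V/def2-TZVP//B3LYP-D3(BJ)/def2-SVP in the gas phase turned out 0.5 kcal/mol too high, which counts as a hit.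

This value is the bare electronic one, and each further kind of energy gives the same saddle point another number. Zero-point energy comes in with a 26.4 kcal/mol barrier above the reactant at its lowest located minimum, in electronic energy with zero-point energy at ωB97M-V/def2-TZVP//B3LYP-D3(BJ)/def2-SVP in the gas phase. Enthalpy gives a 25.1 kcal/mol barrier above the reactant at its lowest located minimum, in enthalpy at ωB97M-V/def2-TZVP//B3LYP-D3(BJ)/def2-SVP in the gas phase. Free energy comes next, with a 29.3 kcal/mol barrier above the reactant at its lowest located minimum, in free energy (harmonic, 1 atm) at ωB97M-V/def2-TZVP//B3LYP-D3(BJ)/def2-SVP in the gas phase.

The treatment of low modes after Grimme gives each vibration an entropy between that of a harmonic oscillator and that of a free rotor, closer to the rotor the softer the vibration, while zero-point energy and enthalpy stay harmonic. With it, the free energy yields a 28.4 kcal/mol barrier above the reactant at its lowest located minimum, in free energy (low modes after Grimme, 1 atm) at ωB97M-V/def2-TZVP//B3LYP-D3(BJ)/def2-SVP in the gas phase. The standard state is the last choice, and the molar one gives a 29.3 kcal/mol barrier above the reactant at its lowest located minimum, in free energy (harmonic, 1 M) at ωB97M-V/def2-TZVP//B3LYP-D3(BJ)/def2-SVP in the gas phase. Combined with the low-mode treatment, it gives a 28.4 kcal/mol barrier above the reactant at its lowest located minimum, in free energy (low modes after Grimme, 1 M) at ωB97M-V/def2-TZVP//B3LYP-D3(BJ)/def2-SVP in the gas phase.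

The step leads to the product. Its end point lies at a reaction energy that comes to -38.6 kcal/mol between the reactant and the product, each at its lowest located minimum, in electronic energy at ωB97M-V/def2-TZVP//B3LYP-D3(BJ)/def2-SVP in the gas phase. The blind forecast of -40.0 kcal/mol for the reaction energy in electronic energy between the reactant and the product, each at its lowest located minimum at ωB97M-V/def2-TZVP//B3LYP-D3(BJ)/def2-SVP in the gas phase turned out 1.4 kcal/mol too low, which counts as a hit. The path itself has a reaction energy that comes to -41.2 kcal/mol between the minima at the two ends of the path, in electronic energy at ωB97M-V/def2-TZVP//B3LYP-D3(BJ)/def2-SVP in the gas phase. Beside it stands a reaction energy that comes to -38.4 kcal/mol between the minima at the two ends of the path, in electronic energy at B3LYP-D3(BJ)/def2-SVP in the gas phase.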